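Which bonds have to be made and broken between the labelled atoms? Read them off the drawing: `Fc1ccc(-c2ccc[n:7][c:5]2[N:3]=[N+:1]=[N-:2])cc1>>Fc1ccc(-c2ccc[n:7]3[n:2][n:1][n:3][c:5]23)cc1`. As drawn, from left to right, this step is an azide-tetrazole ring closure. N7-N2 is the one new bond on the product side, and as drawn no bond is gone. The left side is a single molecule built on a six-membered pyridine ring of five carbons and N7. C5, the ring carbon next to N7, carries the azide group through N3. That chain runs from N3 through N1, which bears the formal plus charge, to N2, the end nitrogen, which bears the formal minus charge. The ring carbon on the other side of C5 carries a para-fluorophenyl group. N7 bears no hydrogen and no other group, and it has two bonded neighbours on this side. The right side is again a single molecule, with the same atoms and no formal charges drawn. N2 is bonded to N1 and to N7, and the new bond closes a five-membered ring of N7, N2, N1, N3 and C5: four nitrogens and one carbon. This ring shares N7 and C5 with the six-membered ring, which makes the product a fused bicycle. N7 has three bonded neighbours here and stands at the ring fusion. C5-N3, drawn as a single bond outside the ring on the left, is a bond of the five-membered ring on the right. Each reaction energy is taken between the reactant and the product, each at its lowest located minimum; the geometries come from B3LYP-D3(BJ)/def2-SVP and stay the same at both levels; all energies are electronic energies in the gas phase. The reaction energy of this step is -1.6 kcal/mol at B3LYP-D3(BJ)/def2-SVP, -6.0 kcal/mol at ωB97M-V/def2-TZVP; the shift is -4.4 kcal/mol. Within the class, over 401 counted steps, shifts run from -6.2 kcal/mol to -5.1 kcal/mol in eight cases of ten, with a median of -5.7 kcal/mol; this step, one of those counted, lies over that span. With a further step of this class in hand, the class's rule gives that step's reaction energy at ωB97M-V/def2-TZVP as the one at B3LYP-D3(BJ)/def2-SVP less 5.7 kcal/mol, with a margin of 0.6 kcal/mol, as far as that span reaches from the median; it is the shift's spread that the margin measures: how near either level comes to the true value is another matter. This step by the rule: -1.6 kcal/mol less 5.7 kcal/mol comes to -7.3 kcal/mol, where ωB97M-V/def2-TZVP gives -6.0 kcal/mol; the difference, 1.3 kcal/mol, is outside the margin.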